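`C[C:1](=[CH2:6])[C:8](F)=[CH2:3].C/[N:4]=[CH:7]/C1CC1`

One position varies here, and nothing else: the group on C7, which is cyclopropyl, propyl, ethyl or 1,3-dioxolan-2-yl. Before any energy can mean anything, what has to be known is what that position touches. The molecules carrying these groups are `C/N=C/C1CC1`, `CCC/C=N/C`, `CC/C=N/C` and `C/N=C/C1OCCO1`, and each of them meets the same diene, `[CH2:6]=[C:1](C)[C:8](=[CH2:3])F`, which has a methyl group on C1 and a fluorine on C8. With the atoms labelled, the cyclopropyl member is drawn as `C[C:1](=[CH2:6])[C:8](F)=[CH2:3].C/[N:4]=[CH:7]/C1CC1>>C[C:1]1=[C:8](F)[CH2:3][C@H:7](C2CC2)[N:4](C)[CH2:6]1`.

What does the drawing demand? Two bonds form, C3-C7 and C6-N4, and a ring of six atoms closes through C1, C8, C3, C7, N4 and C6. C7-N4 drops to a single bond, C1-C6 drops to a single bond, C3-C8 drops to a single bond, and C8-C1 rises to a double bond. These changes are drawn alike in all four members, and every atom of both molecules stays in the product.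

Where, then, does the varied group sit? It hangs on C7, one end of the new bond C3-C7 and the neighbour of N4, the atom that takes up the other new bond. The diene is the same throughout, and N4 keeps its methyl group in every member. As drawn, the members fall into groups. Ethyl and propyl are open chains of carbon and hydrogen. Cyclopropyl also holds only carbon and hydrogen, but it closes a ring of three carbons. The 1,3-dioxolan-2-yl group is a ring of five atoms, and its carbon attached to C7 bears two oxygens.

Two things stay open. Does the choice of group change the barrier at all? And which other quantity changes along with it?

Any height has to be stated with its terms: unless the sentence names something else, read every energy as electronic energy at ωB97M-V/def2-TZVP on geometries from B3LYP-D3(BJ)/def2-SVP in the gas phase and every barrier as measured from the separated molecules. How high, then, does each member stand? In rising order of the barrier in electronic energy above the separated molecules at ωB97M-V/def2-TZVP//B3LYP-D3(BJ)/def2-SVP in the gas phase: the 1,3-dioxolan-2-yl member, 21.7 kcal/mol; the propyl member, 24.5 kcal/mol, and the ethyl member, 25.1 kcal/mol, and the cyclopropyl member, 25.4 kcal/mol, about the same. What is the spread across the series? The calculation gives a range of 3.7 kcal/mol between the lowest and the highest value of the barrier in electronic energy above the separated molecules at ωB97M-V/def2-TZVP//B3LYP-D3(BJ)/def2-SVP in the gas phase in the series. Is that figure tied to one method? Beside it stands a range of 6.0 kcal/mol between the lowest and the highest value of the barrier in electronic energy above the separated molecules at B3LYP-D3(BJ)/def2-SVP in the gas phase in the series.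

One quantity at a time now. Does the reaction energy change from member to member as well? In rising order of the reaction energy in electronic energy between the separate, relaxed molecules of the two sides at ωB97M-V/def2-TZVP//B3LYP-D3(BJ)/def2-SVP in the gas phase: the 1,3-dioxolan-2-yl member, -36.2 kcal/mol; the propyl member, -33.6 kcal/mol, and the ethyl member, -33.1 kcal/mol, and the cyclopropyl member, -32.9 kcal/mol, about the same.

The reaction energy compares the two ends of the path. The point in between needs its own questions, and its terms come here: the bond orders are of Wiberg's kind, in the IAO basis and the charges are IAO charges, at B3LYP-D3(BJ)/def2-SVP. Where on the path does that point lie? The transition state is early in all four members.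

How long are the new bonds at that point, taken one at a time? In rising order of the length of C3-C7 at the transition state: the 1,3-dioxolan-2-yl member, 2.27 Å; the ethyl member, 2.40 Å, and the propyl member, 2.41 Å, about the same; the cyclopropyl member, 2.61 Å. And the other new bond? In rising order of the length of C6-N4 at the transition state: the cyclopropyl member, 1.83 Å; the ethyl member, 1.94 Å, and the propyl member, 1.94 Å, about the same; the 1,3-dioxolan-2-yl member, 2.04 Å.

Lengths alone leave a further question open for a given member: which of the two new bonds has come further? At the transition state of the cyclopropyl member, C6-N4 is further along than C3-C7. For the open chains, at the transition state of the ethyl member, C3-C7 is less advanced than C6-N4, and at the transition state of the propyl member, C3-C7 is less advanced than C6-N4.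

Last, the charge. C7 and N4 are the two atoms of the carbon-nitrogen double bond in each starting molecule, and each of them takes up one new bond. What charge does C7 carry at the transition state? In rising order of the charge on C7 at the transition state: the 1,3-dioxolan-2-yl member, -0.03 e; the cyclopropyl member, 0.00 e, and the ethyl member, 0.01 e, and the propyl member, 0.01 e, about the same. And N4? In rising order of the charge on N4 at the transition state: the 1,3-dioxolan-2-yl member, -0.26 e; the ethyl member, -0.22 e, and the propyl member, -0.22 e, about the same; the cyclopropyl member, -0.18 e.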